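Start with the groups on and next to the reacting atoms, as the step is drawn: `Cl[C:6]#[N+:7][N-:8]c1ccccc1.FC(F)(F)C[C:4]#[CH:1]>>FC(F)(F)C[c:4]1[c:6](Cl)[n:7][n:8](-c2ccccc2)[cH:1]1`. As drawn, from left to right, this step is a 1,3-dipolar cycloaddition of a nitrile imine to an alkyne.

What do you see on the left? The nitrile imine is an open chain of C6, N7 and N8, with a formal positive charge on N7 and a formal negative charge on N8. C6 carries a chlorine atom, and N8 carries a phenyl ring. C6-N7 is drawn as a triple bond, N7-N8 as a single bond.

And the partner? The alkyne has C4-C1 drawn as a triple bond. C1 is the end of the chain and carries a hydrogen atom. C4 carries a methylene group, and that methylene group carries a trifluoromethyl group.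

What stands on the right? One neutral molecule, with no formal charge on any atom. Which bonds are new? Two: C6-C4 forms, and N8-C1 forms. Which bonds are gone? As drawn, no bond breaks, and no triple bond remains: C6-N7 and C4-C1 are both bonds of the ring. What does that ring look like? It has five members, three carbons and two nitrogens, and runs from C1 through C4, C6, N7 and N8 back to C1.

One set of geometries, optimised at B3LYP-D3(BJ)/def2-SVP, serves both levels; all energies are electronic energies in the gas phase; a reaction energy is the difference between the separate, relaxed molecules of the two sides. This step's reaction energy reads -115.8 kcal/mol at B3LYP-D3(BJ)/def2-SVP and -106.9 kcal/mol at B3LYP-D3(BJ)/def2-TZVP: the reaction energy shifts by +8.9 kcal/mol. Over 384 counted steps of this class, the median shift is +8.7 kcal/mol and eight of ten fall between +7.9 kcal/mol and +10.2 kcal/mol; this step is among those counted and lies inside that span. For a further step of this class, add 8.7 kcal/mol to the value at B3LYP-D3(BJ)/def2-SVP, and the result estimates that step's reaction energy at B3LYP-D3(BJ)/def2-TZVP, usually to within 1.5 kcal/mol, as far as that span reaches from the median; the margin tells how well the one level can stand in for the other in this class, not how accurate either is. Worked on this step, -115.8 kcal/mol plus 8.7 kcal/mol makes -107.1 kcal/mol; the value computed at B3LYP-D3(BJ)/def2-TZVP is -106.9 kcal/mol, a gap of 0.2 kcal/mol, inside the margin.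

How often such an estimate holds was counted on some computed cases of the class; for further cases it may hold less often.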